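At the reactant end of the path two molecules lie side by side with every bond still as drawn. One is the nitrile oxide `CC[C:9]#[N+:8][O-:4]`, in which an ethyl group sits on C9, C9 is triply bonded to the positively charged N8, and N8 carries the negatively charged O4. The other is the bromoquinone `O=C1C=CC(=O)[CH:3]=[C:1]1Br`, a six-membered ring with two carbonyl groups and two ring double bonds; one of these, C1-C3, bears the bromine on C1 and a hydrogen on C3. The product `CC[C:9]1=[N:8][O:4][C@@H:3]2C(=O)C=CC(=O)[C@:1]12Br` tells which atoms must meet. C9-C1 forms and O4-C3 forms, so a new ring of five atoms is fused onto the quinone along C1-C3. Within that ring the drawn structures show that C9-N8 drops to a double bond and that C1-C3 drops to a single bond. The other ring double bond of the quinone and both carbonyl groups are drawn alike on the two sides of the equation. C1 ends as a carbon bearing the bromine, C9, C3 and a carbonyl carbon, and C3 ends bearing O4 and its hydrogen.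

Three questions are open for this case. Where along the path does the transition state lie? How high is it? And do the bond changes fall into one episode or into separate ones?

Some conventions come before any number. On the energies, what follows is electronic energy at B3LYP-D3(BJ)/def2-SVP in the gas phase wherever nothing else is named, with each barrier counted from the complex of the two partners. For the bonds, the bond orders are of Wiberg's kind, in the IAO basis.

The place to look is the top of the profile, where the reacting atoms C9, N8, O4, C3 and C1 form a ring of five atoms and the two contacts that close it can be read side by side. There, 43% into the stretch of the path in which the bonds change, the electronic energy at B3LYP-D3(BJ)/def2-SVP in the gas phase stands at 16.5 kcal/mol above the complex of the two partners; C9-C1 is 2.14 Å long (bond order 0.34), O4-C3 is 2.14 Å long (0.30). As to its location, the transition state comes at 43% of the stretch of the path in which the bonds change, and judged by how far the bond changes have come, the transition state is early. The height of this point is what the case has to offer as a kinetic quantity, and the calculation gives a barrier in electronic energy above the complex of the two partners at B3LYP-D3(BJ)/def2-SVP in the gas phase that comes to 16.5 kcal/mol. A single-point evaluation on the same geometries yields a barrier in electronic energy above the complex of the two partners at ωB97M-V/def2-TZVP//B3LYP-D3(BJ)/def2-SVP in the gas phase that comes to 17.9 kcal/mol.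

The question of episodes is settled for the path as a whole: along the path the bonds change in one stage. For the two new bonds individually, what is available is the position at which each passes the midpoint of its own change. In the computed profile C9-C1 reaches half of its change at 53% of the stretch of the path in which the bonds change, while O4-C3 reaches half of its change at 58% of that stretch.

What remains is the product side of the summit. The things to inspect there are the same two contacts, C9-C1 at the brominated carbon and O4-C3 at the carbon with the hydrogen, along with the energy relative to the starting complex. At a point on that side, 76% into the stretch of the path in which the bonds change, the electronic energy at B3LYP-D3(BJ)/def2-SVP in the gas phase stands at 1.0 kcal/mol above the complex of the two partners; C9-C1 is 1.72 Å long (bond order 0.80), O4-C3 is 1.85 Å long (0.64).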